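`C[C:2](=[O:4])/[CH:9]=[CH:6]\[O:8][C:1](=O)c1ccncc1>>C/[C:2]([O:4][C:1](=O)c1ccncc1)=[CH:9]/[CH:6]=[O:8]`

`C[C:2](=[O:4])/[CH:9]=[CH:6]\[O:8][CH:1]=O>>C/[C:2]([O:4][CH:1]=O)=[CH:9]/[CH:6]=[O:8]`

One class holds both reactions shown: taken from left to right as drawn, either one is a 1,5-shift of an acyl group between the two oxygens of an enol ester of a 1,3-dicarbonyl compound.

The single change between the two reactions is the group on C1: the 4-pyridyl member carries a 4-pyridyl ring there, joined through a ring carbon, and the hydrogen member carries a hydrogen atom. On the left-hand side of each reaction stands an enol ester: O8 is bonded to the acyl carbon C1 and to the vinylic carbon C6, C6 is doubly bonded to C9, and C9 is joined to C2, whose carbonyl oxygen is O4. On the right-hand side stands the isomeric enol ester: C1 is bonded to O4, O4 is attached to the vinylic carbon C2, C2 is doubly bonded to C9, and C9 is joined to C6, which ends in an aldehyde group with O8 as its oxygen. In both members, O4-C1 forms and O8-C1 breaks. C2-C9 rises to a double bond, C6-O8 rises to a double bond, O4-C2 drops to a single bond and C9-C6 drops to a single bond. The varied group stands on C1 on both sides, directly on an atom whose bonds change. In the 4-pyridyl member, the ring nitrogen lies opposite the ring carbon attached to C1.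

What is compared throughout is the electronic reaction energy at B3LYP-D3(BJ)/def2-SVP; the structures of reactants and products were optimised once, in the gas phase, and both media use them; which member has the lower, that is the more negative, reaction energy is said only for differences above 1.0 kcal/mol; right-hand side less left-hand side, taken between the reactant and the product, each at its lowest located minimum: that is either member's reaction energy.

Taken in the gas phase, the reaction energy is 3.5 kcal/mol in the 4-pyridyl member's case and 2.7 kcal/mol in the hydrogen member's; with a difference of 0.8 kcal/mol no lower member is named.

In a conductor-like polarizable continuum model of toluene, 3.9 kcal/mol is computed as the reaction energy of the 4-pyridyl member, 2.6 kcal/mol as that of the hydrogen member; the two differ by 1.3 kcal/mol, with the hydrogen member the lower.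

On paper, the hydrogen member's reaction forwards and the 4-pyridyl member's backwards add up to an exchange, whose energy is the hydrogen member's reaction energy less the 4-pyridyl member's.

The shifts from the gas phase to the conductor-like model of toluene are +0.4 kcal/mol (the 4-pyridyl member) and -0.1 kcal/mol (the hydrogen member); the difference between the two changes by 0.5 kcal/mol, from -0.8 kcal/mol to -1.3 kcal/mol.

From 222 reactions of this class 292 pairs were formed and counted: the median shift of a reaction energy is 0.1 kcal/mol in size, the median change of a difference 0.2 kcal/mol; eight in ten differences change by 0.4 kcal/mol or less; a lower member is named in the gas phase in 76 pairs; in the conductor-like model of toluene that member stays lower in 63, gives way in none, and the call is too close in 13; this pair was itself counted.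

For one more pair from the class, the difference in the gas phase is kept as the estimate in the conductor-like model of toluene, with 0.4 kcal/mol either way covering eight cases out of ten; in 63 of the 76 ranked pairs the lower member stays the same; here the difference is no steadier than a single reaction energy, whose median shift is 0.1 kcal/mol against 0.2 kcal/mol; the accuracy of the continuum model is not what these counts test.

The rule, applied to this pair, misses by 0.5 kcal/mol, outside the 0.4 kcal/mol allowed; the call is too close in the gas phase; in the conductor-like model of toluene the lower reaction energy belongs to the hydrogen member.

How often such an estimate holds was counted on some computed cases of the class; for further cases it may hold less often.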